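Let us start with what is drawn on the board: `C[C:8](=O)[C@@H:9](N)[C@H:3](C)[O:2]O`. C8 is a ketone carbon; it carries a methyl group and a carbonyl oxygen, and it is bonded to C9. C9 carries the amino group and is bonded to C3. C3 carries a methyl group and O2, and O2 is the inner oxygen of a hydroperoxide group. On the product side we have `C/[CH:3]=[CH:9]/N` and `C[C:8](=O)[O:2]O`. Reading one side against the other tells us what must happen. C8-O2 forms. C9-C8 breaks. C3-O2 breaks. C3-C9 rises to a double bond. The atoms O2, C3, C9 and C8 make up the ring of four atoms at the transition state, and the oxygen-oxygen bond is drawn the same on both sides.

What would one expect from the structures alone? The forecaster reasoned that a four-membered array should allow only poor orbital overlap. It reasoned also that two sigma bonds would have to weaken before the new bonds could pay for them, so it expected a costly climb. For the sequence, the forecaster pictured O2 moving onto the ketone carbon as the opening motion. The forecaster thought that C9-C8 would weaken next, since the amino group on C9 could support the change there. C3-O2 was expected to lengthen only afterwards, since O2 would have just committed a lone pair to C8. The forecaster concluded that C9-C8 would change before C3-O2. It expected both breaking bonds to be partly cut at a transition state roughly midway along. The forecaster pictured a path in two stages around a single saddle, with acyl transfer expected to come ahead of the release of C3 from oxygen.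

Now we walk the path, and we fix our conventions as we go: unless something else is named, an energy here is an electronic energy at B3LYP-D3(BJ)/def2-SVP in the gas phase, and a barrier is counted from the minimum at the reactant end of the path. For the bonding, the charges are IAO charges and the bond orders are of Wiberg's kind, in the IAO basis.

We stop at a point on the reactant side and look at the three bonds around O2 and C8: 25% into the stretch of the path in which the bonds change, the electronic energy at B3LYP-D3(BJ)/def2-SVP in the gas phase stands at 26.0 kcal/mol above the minimum at the reactant end of the path; C8-O2 is 1.95 Å long (bond order 0.25), C9-C8 is 1.58 Å long (0.88), C3-O2 is 1.67 Å long (0.78).

Where does the top of the path lie? In the calculation, the transition state comes at 60% of the stretch of the path in which the bonds change. The height of the saddle comes out as a barrier of 53.1 kcal/mol in electronic energy above the minimum at the reactant end of the path at B3LYP-D3(BJ)/def2-SVP in the gas phase. Beside it we write the second level, which gives a barrier of 56.2 kcal/mol in electronic energy above the minimum at the reactant end of the path at ωB97M-V/def2-TZVP//B3LYP-D3(BJ)/def2-SVP in the gas phase. On the height: the blind forecast of 42.0 kcal/mol for the barrier in electronic energy above the minimum at the reactant end of the path at B3LYP-D3(BJ)/def2-SVP in the gas phase was 11.1 kcal/mol too low. The blind forecast that the transition state would be central holds: judged by how far the bond changes have come, the transition state is central.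

How do the two breaking bonds compare at the saddle? The computed bond orders say that at the transition state, C9-C8 is less advanced than C3-O2.

Next we move past the saddle, toward the products, and look at the same three bonds again: 74% into the stretch of the path in which the bonds change, the electronic energy at B3LYP-D3(BJ)/def2-SVP in the gas phase stands at 45.0 kcal/mol above the minimum at the reactant end of the path; C8-O2 is 1.53 Å long (bond order 0.78), C9-C8 is 2.01 Å long (0.29), C3-O2 is 2.20 Å long (0.06).

Two questions remain on the board. Turning to the sequence of the breaking bonds, the blind forecast that C9-C8 would change before C3-O2 along the path has the numbers leaning against it: they put C3-O2 ahead, though not by enough on every measure for a firm call. As for the shape of the whole path, the forecast that the path would run in two stages does not hold: the path runs in one stage.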